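Question: for `C[CH-:2]/[NH+:4]=[N:7]\N.C=[CH:1]C>>C=[C:1](C)[N:7](N)[NH:4][CH2:2]C`, how high is the barrier, how long are the changing bonds at the transition state, and where between the two sides does the transition state stand?

The forecaster's first thought was that the dipole `C[CH-]/[NH+]=N\N` would insert into a carbon-hydrogen bond of propene, `C=CC`. It reasoned that the carbon terminus would take up the hydrogen and that the nitrogen terminus would bind to the carbon that gives it away. The forecaster judged a vinylic carbon-hydrogen bond to be strong and hardly acidic. It thought that the carbon bearing this hydrogen would be no electrophile, and that its methyl group would act as a donor. Breaking such a bond while pressing a nitrogen onto a carbon that keeps its double bond should therefore be costly, the forecaster argued. It also thought that the amino group on the nitrogen terminus would make that terminus less willing to bind the carbon, and it expected the methyl group on the carbon terminus to add only slightly to the basicity there. From these reasons the forecaster expected a high barrier for a dipole that lacks strong activation.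

On the geometry, the forecaster reasoned that the product would be the more stable side, since a charge-separated ylide would become a neutral molecule. It expected this to pull the transition state somewhat toward the reactants. The forecaster argued, however, that the hydrogen transfer would have to be far along before the carbon could bind to nitrogen. It therefore pictured the hydrogen roughly in the middle between its two carbons, with the breaking bond stretched accordingly. The new carbon-nitrogen contact should be long and weakly formed, in the forecaster's view. Weighing the hydrogen in the middle against the weak heavy-atom bond, the forecaster concluded that the transition state would be central.

The drawn structures fix the bookkeeping. C2-H1 forms and N7-C1 forms, while C1-H1 breaks. The drawn double bond N7-N4 drops to a single bond in the product `C=[C:1](C)[N:7](N)[NH:4][CH2:2]C`. The reacting atoms C2, N4, N7, C1 and H1 make up a ring of five atoms at the transition state.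

The RGD1 data set gives the saddle point and the energies: electronic energies at B3LYP-D3/TZVP in the gas phase, each side as the set optimised it, each molecule on its own. Ours, on the set's geometries, are the bond orders (Wiberg, IAO basis) and the IAO charges, at B3LYP-D3(BJ)/def2-SVP. The set assigned the saddle point to this reaction with a trained classifier, and it reports no path followed from it at a DFT level.

The hydrogen comes up as the opening item of the geometry. The optimised saddle point has C1-H1 measuring 1.43 Å at the transition state. The forecast of 1.42 Å for C1-H1 was 0.01 Å too short, which counts as a hit. On the other side of the same hydrogen the structure shows C2-H1 measuring 1.36 Å. The heavy-atom contact is the remaining distance, and the calculation finds N7-C1 measuring 2.30 Å. For this distance, the forecast of 2.10 Å for N7-C1 was 0.20 Å too short.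

The bond orders describe the same picture in another currency. Around the hydrogen there are a bond order of 0.50 for C2-H1 and a bond order of 0.44 for C1-H1. Between nitrogen and carbon stands a bond order of 0.36 for N7-C1. Within the dipole the saddle point carries a bond order of 1.11 for C2-N4 and a bond order of 1.24 for N7-N4. As shares of each bond's change: C2-H1 stands at 54% of its change in bond order, and C1-H1 stands at 53% of its change in bond order. For the third bond, N7-C1 stands at 33% of its change in bond order. On average the three forming and breaking bonds stand at 47% of their change in bond order. Where the transition state stands between the two sides: the blind forecast that the transition state would be central holds: the saddle point is central.

The energies come next. For the step as a whole the data set has a reaction energy that comes to -28.9 kcal/mol. The back reaction faces a 69.9 kcal/mol reverse barrier above the product. In the forward direction the climb comes out as a barrier of 41.0 kcal/mol above the separate reactants. As to that height, the blind forecast of 50.0 kcal/mol for the barrier was 9.0 kcal/mol too high.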